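Look at the groups on and next to the reacting atoms in `CS[CH:7]=[C:3]=O.CSC=[C:5]=[O:1]>>CS/C=[C:5]1\[C@@H:7](SC)[C:3](=O)[O:1]1`: a methylthio group sits on C7, and another sits one carbon away from C5. The step drawn here, read from left to right, is a [2+2] cycloaddition of two ketenes to a 4-alkylidene beta-lactone (the diketene type). What are the two molecules on the left? They are one and the same compound, a ketene whose end carbon bears a hydrogen and that methylthio group, and you can tell the two copies apart by their labels alone. In `CS[CH:7]=[C:3]=O`, C7 is the end carbon and C3 the central ketene carbon. In `CSC=[C:5]=[O:1]`, C5 is the central ketene carbon, O1 is its oxygen, and the end carbon has no label. And on the right? The product `CS/C=[C:5]1\[C@@H:7](SC)[C:3](=O)[O:1]1` is a four-membered ring of C5, C7, C3 and O1. Which bonds are new? C7-C5 forms between the two copies, and C3-O1 closes the ring. What has changed in the old bonds? C7-C3 drops to a single bond, and C5-O1 drops to a single bond. In the ring, C7 bears a hydrogen and its methylthio group, C3 is a carbonyl carbon, and C5 carries an exocyclic double bond to the carbon with the second methylthio group. A reaction energy is the difference between the separate, relaxed molecules of the two sides; both levels are run on one set of geometries, from B3LYP-D3(BJ)/def2-SVP; the comparison is of electronic energies in the gas phase. At B3LYP-D3(BJ)/def2-SVP this step's reaction energy is -27.5 kcal/mol; at B3LYP-D3(BJ)/def2-TZVP it is -21.2 kcal/mol; that is a shift of +6.3 kcal/mol. In this class, with 134 steps counted, shifts run from +5.9 kcal/mol to +7.2 kcal/mol in eight cases of ten, with a median of +6.4 kcal/mol; this step, one of those counted, lies inside that span. With a further step of this class in hand, add 6.4 kcal/mol to the value at B3LYP-D3(BJ)/def2-SVP, and the result estimates that step's reaction energy at B3LYP-D3(BJ)/def2-TZVP, give or take 0.8 kcal/mol, that span's farthest reach from its median; what the margin covers is the shift's spread among the counted steps, not the error of either level. Applied to this step, the rule turns -27.5 kcal/mol into -21.1 kcal/mol (plus 6.4 kcal/mol), where B3LYP-D3(BJ)/def2-TZVP gives -21.2 kcal/mol, a gap of 0.1 kcal/mol, inside the margin. For steps of this kind the more reliable ωB97M-V/def2-TZVP puts the reaction energy about 7 kcal/mol lower than B3LYP-D3(BJ)/def2-TZVP does, which would make it about -28 kcal/mol for this step.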